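In `Fc1ccccc1[C:6]([CH:9]=[CH2:5])=[N+:3]=[N-:7]>>Fc1ccccc1[C:6]1=[CH:9][CH2:5][N:7]=[N:3]1`, the bond that has to be made is C5-N7, between the methylene end of the vinyl group and the terminal nitrogen of the diazo unit. As drawn, from left to right, this step is a 1,5-electrocyclisation of a vinyldiazo compound to a 3H-pyrazole. The reactant is a diazo compound in which C6 carries a double bond to N3 and N3 a double bond to N7, with a formal positive charge on N3 and a formal negative charge on N7. C6 also bears the vinyl group, made up of C9, a carbon with one hydrogen, and C5, a carbon with two hydrogens, and a benzene ring with a fluorine on the carbon next to the point of attachment. The product is a neutral five-membered ring, running C6, C9, C5, N7, N3 and back to C6, with a double bond between the two nitrogens. Both formal charges are gone from the drawing, and no bond is lost outright between any two atoms. C5-C9 and C6-N3 each drop to a single bond, and C9-C6 rises to a double bond. On the product side, C5 is a ring methylene group bonded to C9 and N7, and the fluorinated benzene ring stands on C6. Only the level of the energy changes: the geometries are those of B3LYP-D3(BJ)/def2-SVP; all energies are electronic energies in the gas phase; by reaction energy is meant the difference between the reactant and the product, each at its lowest located minimum. This step's reaction energy reads -10.6 kcal/mol at B3LYP-D3(BJ)/def2-SVP and -16.8 kcal/mol at ωB97M-V/def2-TZVP, a shift of -6.2 kcal/mol. For this class (97 counted steps), shifts run from -7.8 kcal/mol to -5.7 kcal/mol in eight cases of ten, with a median of -6.7 kcal/mol; this step is among those counted and lies inside that span. For a further step in this class, the reaction energy at ωB97M-V/def2-TZVP is estimated as the one at B3LYP-D3(BJ)/def2-SVP less 6.7 kcal/mol, usually to within 1.1 kcal/mol, that span's farthest reach from its median; it is the shift's spread that the margin measures: how near either level comes to the true value is another matter. Applied to this step, the rule turns -10.6 kcal/mol into -17.3 kcal/mol (less 6.7 kcal/mol); the value computed at ωB97M-V/def2-TZVP is -16.8 kcal/mol, 0.5 kcal/mol away, inside the margin.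

How often such an estimate holds was counted on some computed cases of the class; for further cases it may hold less often.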